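A: On seeing `C([N:6]([C@@H](c1ccccc1)C)CCC[CH2:1][Br:9])c1cc(c(OC(F)(F)F)cc1)-c1ccc(cc1)C(F)(F)F>>C(Oc1ccc(cc1-c1ccc(C(F)(F)F)cc1)C[N+:6]1(CCC[CH2:1]1)[C@@H](c1ccccc1)C)(F)(F)F.[Br-:9]`, the forecaster thought that two neutral centres would become a cation and an anion. What happens here is a displacement of bromide by an amine of the same chain, which closes a ring.

B: What do the drawn structures hold?

A: N6 carries a phenylethyl group, a substituted benzyl group and a four-carbon chain. Br9 is bonded to C1 at the end of that chain. The new bond N6-C1 forms, and C1-Br9 breaks. The ring in the product has five members.

B: What should lower the barrier?

A: Bromide was expected to be a good leaving group. The primary carbon C1 should be easy to reach. The forecaster reasoned that closing this ring would freeze only a few rotors and cost little entropy. It thought the large polarizable groups on nitrogen would stabilise the developing charge. Bromide could also lean toward polarized hydrogens on the benzylic groups and the chain.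

B: And what should raise it?

A: The two large groups on nitrogen should hinder the quaternizing centre. The forecaster thought the biaryl would slightly weaken the lone pair as a nucleophile. The short tether should also keep N6, C1 and Br9 from a straight line. The forecaster judged these two lists to balance at a single barrier value.

B: What should the transition state look like?

A: The forecaster reasoned that in the gas phase bromide would have to move a long distance before the ion pair gained electrostatic stabilisation. It expected a strongly stretched C1-Br9 bond and an N6-C1 bond with much of its formation done.

B: Now the calculation.

A: OrbMol v2 (a neural network potential) gave energies and geometries. The scale is gas-phase free energy (low modes after Grimme, 1 atm and 298 K), from the path's first minimum.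

B: How high is the climb?

A: The calculation arrives at a barrier that comes to 27.8 kcal/mol. The blind guess of 25.0 kcal/mol for the barrier lies 2.8 kcal/mol under the calculated value. A single initial conformer stands behind the barrier.

B: How do the two sides of the step compare?

A: This step carries a reaction energy that comes to 8.8 kcal/mol from start to end of the path, with the products together as an ion pair.

B: On to the bonds.

A: Bond orders are Wiberg values, taken from GFN2-xTB.

B: Begin with the forming bond.

A: The product has an N6-C1 length of 1.53 Å in the path's last minimum. The saddle point shows an N6-C1 bond order of 0.34 in the transition structure and N6-C1 at 2.04 Å at the transition state. The guess of 2.05 Å for N6-C1 is 0.01 Å longer than the calculated value.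

B: And the breaking bond?

A: The reactant has a C1-Br9 separation of 1.95 Å at the reactant end of the path. The saddle point shows a C1-Br9 bond order of 0.53 at the saddle and C1-Br9 at 2.53 Å in the transition structure. The forecast of 2.65 Å for C1-Br9 is 0.12 Å longer than the calculated value. The potential aims to copy ωB97M-V/def2-TZVPD. The uphill reaction energy belongs to the gas phase. A polar solvent stabilises the ammonium and bromide ions, and there such a ring closure runs downhill.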